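Start with the 4-fluorophenyl member as drawn: `CO[C:4](=[CH2:7])[O:1][CH2:3][C:6](c1ccc(F)cc1)=[CH2:2]>>CO[C:4]([CH2:7][CH2:2][C:6](c1ccc(F)cc1)=[CH2:3])=[O:1]`. C4 carries a methoxy group and a double bond to the methylene end C7. O1 links C4 to C3, and C3 is joined to C6, which has a double bond to the methylene end C2. The dimethylcarbamoyl member is drawn the same way, `CO[C:4](=[CH2:7])[O:1][CH2:3][C:6](C(=O)N(C)C)=[CH2:2]>>CO[C:4]([CH2:7][CH2:2][C:6](C(=O)N(C)C)=[CH2:3])=[O:1]`, and differs in one place only: the group on C6. C7-C2 forms and O1-C3 breaks, through a chair ring of six atoms. The varied group sits on neither of those two bonds: it stands on C6, right next to C2, where the new bond forms, and next to C3, where the old one breaks.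

The forecaster reasoned that a group on C6 would act mainly through conjugation with the partial double bonds on either side. The forecaster pictured the flat 4-fluorophenyl ring staying roughly coplanar with the allylic fragment. The forecaster thought the two methyl groups on nitrogen would twist the dimethylcarbamoyl group out of that plane and would weaken its conjugation. It argued that this carbonyl group would pull density from an allyl fragment already short of density. The forecaster concluded that the 4-fluorophenyl member should have the lower barrier, with a definite gap to the other.

Unless something else is named, barriers are counted from the reactant at its lowest located minimum and given in electronic energy, in the gas phase, at ωB97M-V/def2-TZVP//B3LYP-D3(BJ)/def2-SVP. On the order of the two members, the blind forecast that the 4-fluorophenyl member would have the lower barrier does not hold: the barrier in electronic energy above the reactant at its lowest located minimum at ωB97M-V/def2-TZVP//B3LYP-D3(BJ)/def2-SVP in the gas phase for the dimethylcarbamoyl member, 21.8 kcal/mol, is lower than that for the 4-fluorophenyl member, 24.8 kcal/mol. The blind forecast of 1.5 kcal/mol for the gap by which the 4-fluorophenyl member would lie below the other, both barriers taken in electronic energy above the reactant at its lowest located minimum at ωB97M-V/def2-TZVP//B3LYP-D3(BJ)/def2-SVP in the gas phase, came out 4.5 kcal/mol too large. In the calculation, the barrier in electronic energy above the reactant at its lowest located minimum at ωB97M-V/def2-TZVP//B3LYP-D3(BJ)/def2-SVP in the gas phase of the 4-fluorophenyl member lies 3.0 kcal/mol above that of the dimethylcarbamoyl member.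

Now the two transition states. The bond orders are of Wiberg's kind, in the IAO basis and the charges are IAO charges, at B3LYP-D3(BJ)/def2-SVP. The transition state is early in both members. The next bond to ask about is O1-C3, which breaks at C3 beside the varied group. The share of its change in bond order that O1-C3 has made at the transition state of the 4-fluorophenyl member, 43%, is larger than that at the transition state of the dimethylcarbamoyl member, 36%. Within the dimethylcarbamoyl member, at the transition state of the dimethylcarbamoyl member, O1-C3 and C7-C2 are about equally far along. Turning to the forming bond C7-C2 and the other reacting atoms, the two members are about the same in the share of its change in bond order that C7-C2 has made, the charge on C7, the charge on O1 and the charge on C3, all at the transition state. On C2 itself, the charge on C2 at the transition state of the dimethylcarbamoyl member, -0.20 e, is more positive than that at the transition state of the 4-fluorophenyl member, -0.23 e.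

The step ends in the two esters, `C=C(CCC(=O)OC)c1ccc(F)cc1` and `C=C(CCC(=O)OC)C(=O)N(C)C`. At that end of the path, the reaction energy in electronic energy between the reactant and the product, each at its lowest located minimum at ωB97M-V/def2-TZVP//B3LYP-D3(BJ)/def2-SVP in the gas phase for the dimethylcarbamoyl member, -39.1 kcal/mol, is lower than that for the 4-fluorophenyl member, -36.5 kcal/mol. Read at the level of the geometries, the barrier in electronic energy above the reactant at its lowest located minimum at B3LYP-D3(BJ)/def2-SVP in the gas phase for the dimethylcarbamoyl member, 18.0 kcal/mol, is lower than that for the 4-fluorophenyl member, 21.2 kcal/mol.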